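The bonds to be made and broken in `C[NH:3][C:6](=O)[CH2:4]C>>C[CH3:4].C[N:3]=[C:6]=O` are three: C4-H3 forms, while N3-H3 and C4-C6 break. Steps of two public data sets, computed anew, with the same pattern of forming, breaking and order-changing bonds between the same elements make up its class. The reactant, `C[CH2:4][C:6](=O)[NH:3]C`, is a secondary amide with no ring and no formal charge. Its nitrogen, N3, carries three substituents: a methyl group, the hydrogen H3 and the carbonyl carbon C6. C6 is bonded to N3, to the carbonyl oxygen and to C4. C4 is the methylene carbon of an ethyl group: besides C6, it bears two hydrogens and the terminal methyl group. H3 and C4 share no bond in the reactant, and the path between them runs through N3 and C6. In this step H3 passes from N3 to C4, while C6 parts from C4 and stays on N3. At the saddle point the reacting atoms N3, H3, C4 and C6 form a ring of four atoms. The C6-N3 bond, drawn single in the amide, rises to a double bond in the same step. The carbonyl oxygen, the methyl group on N3 and the methyl group on C4 stay on the atoms that carry them in the reactant. The amide thus splits into two molecules. One is ethane, `C[CH3:4]`, in which C4 bears the former H3 in the place of C6. The other is methyl isocyanate, `C[N:3]=[C:6]=O`, in which N3 bears the methyl group and a double bond to C6, and C6 bears double bonds to both N3 and oxygen. Barriers from the minimum at the reactant end of the path, in electronic energy, in the gas phase, on geometries optimised at B3LYP-D3(BJ)/def2-SVP. 0.0 kcal/mol: by so much this step's barrier moves from B3LYP/def2-SVP, 83.7 kcal/mol, to B3LYP-D3(BJ)/def2-SVP, 83.7 kcal/mol. For that change the class's median is 0.0 kcal/mol over 175 steps computed alike; eight of ten lie between -0.5 kcal/mol and +0.6 kcal/mol; this step lies inside that span. The class's median move, 0.0 kcal/mol, is small: what counts on a next step of this class computed alike is the allowance: the barrier at B3LYP/def2-SVP with the median added came within 0.6 kcal/mol of the barrier at B3LYP-D3(BJ)/def2-SVP in eight of ten or more of these steps. For this step too the sum came within the allowance: 83.7 kcal/mol, 0.0 kcal/mol from its barrier at B3LYP-D3(BJ)/def2-SVP; with nothing added the two barriers lie 0.0 kcal/mol apart; this step is itself among the 175 steps counted.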